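`[CH:8]#[N+:7][S-:9].C[C:2](C)=[CH:4]C=O`

The two reactions discussed here share one partner, `[CH:8]#[N+:7][S-:9]`, in which C8, N7 and S9 form a chain with C8 and S9 at its ends. The other partner is in each case a trisubstituted alkene with the double bond between C2 and C4. C2 carries two methyl groups in both members, and C4 carries one hydrogen and the group that varies. In the formyl member the alkene is `CC(C)=CC=O`, and the reaction as drawn is `[CH:8]#[N+:7][S-:9].C[C:2](C)=[CH:4]C=O>>C[C:2]1(C)[CH:8]=[N:7][S:9][C@@H:4]1C=O`. In the 2-furyl member the alkene is `C[C:2](C)=[CH:4]c1ccco1`, with a furan ring in place of the formyl group on C4. C8-C2 and S9-C4 form in each member. The varied group therefore stands directly on an atom that gains a bond, and one atom away from the other alkene carbon.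

The forecaster reasoned that C2 would contribute alike in the two members and that the group on C4 would decide the comparison. The forecaster mistook C8 for the nucleophilic end of the dipole, which in a nitrile sulfide is the sulfur. The formyl group was expected to make C2 electrophilic, giving, on that mistaken premise, a matched pairing that should lend the polarised transition state extra stabilisation. The furan ring was expected to donate into the double bond and make C2 nucleophilic, giving, on the same premise, a mismatched pairing. The forecaster concluded that the formyl member would have the lower barrier, and it judged the size of the gap as well.

Energies are given in electronic energy at ωB97M-V/def2-TZVP//B3LYP-D3(BJ)/def2-SVP in the gas phase, unless something else is named, and a barrier is counted from the separated molecules. On the direction of the effect, the blind forecast that the formyl member would have the lower barrier holds: the barrier in electronic energy above the separated molecules at ωB97M-V/def2-TZVP//B3LYP-D3(BJ)/def2-SVP in the gas phase for the 2-furyl member, 12.3 kcal/mol, is higher than that for the formyl member, 9.2 kcal/mol. The blind forecast of 3.0 kcal/mol for the gap by which the formyl member would lie below the other, both barriers taken in electronic energy above the separated molecules at ωB97M-V/def2-TZVP//B3LYP-D3(BJ)/def2-SVP in the gas phase, came out 0.1 kcal/mol too small, which counts as a hit. In the calculation, the barrier in electronic energy above the separated molecules at ωB97M-V/def2-TZVP//B3LYP-D3(BJ)/def2-SVP in the gas phase of the 2-furyl member lies 3.1 kcal/mol above that of the formyl member. Beside these stands a second pair: the barrier in electronic energy above the separated molecules at B3LYP-D3(BJ)/def2-SVP in the gas phase for the 2-furyl member, 5.9 kcal/mol, is higher than that for the formyl member, 4.2 kcal/mol.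

The transition states come next. The bond orders are of Wiberg's kind, in the IAO basis and the charges are IAO charges, at B3LYP-D3(BJ)/def2-SVP. The transition state is early in both members. The changed group sits on C4, and the bond to ask about is S9-C4, then C8-C2 at the adjacent carbon. For these two bonds and for C8, the two members are about the same in the share of its change in bond order that C8-C2 has made, the share of its change in bond order that S9-C4 has made and the charge on C8, all at the transition state. Within one member the computed structure adds a further detail: C8-C2 is further along than S9-C4 at the transition state of the 2-furyl member.

Three charges remain to be set side by side. On the carbon that bears the varied group, the charge on C4 at the transition state of the 2-furyl member, -0.15 e, is more positive than that at the transition state of the formyl member, -0.19 e. On the adjacent alkene carbon, the charge on C2 at the transition state of the formyl member, 0.05 e, is more positive than that at the transition state of the 2-furyl member, 0.02 e. On the sulfur that bonds to C4, the charge on S9 at the transition state of the 2-furyl member, -0.04 e, is more negative than that at the transition state of the formyl member, 0.07 e.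

At the end of the step, the calculation has the formyl member at a reaction energy of -49.1 kcal/mol in electronic energy between the separate, relaxed molecules of the two sides at ωB97M-V/def2-TZVP//B3LYP-D3(BJ)/def2-SVP in the gas phase for the formyl member. The 2-furyl member shows a reaction energy of -50.1 kcal/mol in electronic energy between the separate, relaxed molecules of the two sides at ωB97M-V/def2-TZVP//B3LYP-D3(BJ)/def2-SVP in the gas phase for the 2-furyl member.

Does the charge on S9 go along with the barrier here?

In this pair the lower barrier in electronic energy above the separated molecules at ωB97M-V/def2-TZVP//B3LYP-D3(BJ)/def2-SVP in the gas phase goes with the more positive charge on S9 at the transition state.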